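Which bonds change when this ether aldehyde reacts as one molecule, how far and in which direction is the barrier of the step corrected, and what margin belongs to a further step of its class?

Read off the drawing, the step `C[CH2:8]OC(O)(O)[CH:6]=[O:1]>>C[CH:8]1OC(O)(O)[CH:6]1[OH:1]` has at one end C8, the methylene carbon of an ethoxy group, and at the other C6, the aldehyde carbon with its double bond to O1.

In this step, as in every member of its class, a carbon-carbon bond forms, a hydrogen-oxygen bond forms, a carbon-hydrogen bond breaks and a carbon-oxygen double bond becomes a single bond; the members are steps that start from one molecule, all from two public data sets and recomputed here.

The sorting looks at the changing bonds and at which of them share an atom, at nothing beyond in the molecule; the members hold up to 10 non-hydrogen atoms.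

The reactant `C[CH2:8]OC(O)(O)[CH:6]=[O:1]` is an open chain. C8 carries a methyl group, the ether oxygen and two hydrogens, one of them H8. C6 carries one hydrogen besides O1. Two atoms lie between C8 and C6 along the chain: the ether oxygen and the carbon bearing both hydroxyl groups.

C8-H8 breaks, and the new O1-H8 bond forms. C6-O1 drops to a single bond, and C8-C6 forms as a new bond between the two carbons. At the saddle point the reacting atoms C8, C6, O1 and H8 form a ring of four atoms.

The product `C[CH:8]1OC(O)(O)[CH:6]1[OH:1]` is an oxetane, whose ring of four atoms is made up of C8, the ether oxygen, the dihydroxy carbon and C6. In it C6 bears a hydroxyl group and one hydrogen, and C8 bears the methyl group and one hydrogen.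

The two barriers are taken from the minimum at the reactant end of the path; one level serves throughout, B3LYP-D3(BJ)/def2-SVP in the gas phase, for geometries and harmonic frequencies too; in this class one molecule passes through the saddle point.

A barrier with zero-point energy is the electronic barrier plus the change in the energy that vibrations retain at absolute zero.

In electronic energy the barrier is 82.4 kcal/mol, with zero-point energy 79.2 kcal/mol: this step's correction comes to -3.2 kcal/mol.

In the 96 steps counted for this class the median correction is -3.5 kcal/mol, four in five from -4.5 kcal/mol to -2.6 kcal/mol; this step's correction lies inside that range.

A margin of 1.0 kcal/mol around the electronic barrier less 3.5 kcal/mol took in at least four in five of these steps: keep it for a further step.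

Checked on this step itself: 78.9 kcal/mol from the rule, 79.2 kcal/mol from the calculation, a distance of 0.3 kcal/mol, inside the margin.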